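Groups on the reacting atoms, read straight off the drawing of `CC(C)O[C:3](=[O:6])[CH:5]=[C:7]=[O:8].C[C:9]#[CH:4]>>CC(C)O[c:3]1[o:6][c:9](C)[cH:4][c:7](=[O:8])[cH:5]1`: C3 is the carbonyl carbon of an isopropyl ester, with the isopropoxy oxygen on it and O6 double-bonded to it. Next to it stands C5, a carbon with one hydrogen, double-bonded to C7, and C7 carries O8 as the ketene end. The other molecule is propyne: C9 bears the methyl group, C4 bears the one hydrogen, and a triple bond joins the two. As drawn, from left to right, this step is a [4+2] cycloaddition of an alpha-oxoketene with an alkyne to a 4H-pyran-4-one.

The four-atom unit of the ketene partner runs O6, C3, C5, C7, and its two ends, O6 and C7, are the atoms that bond to the alkyne carbons. The labels fix the pairing: O6 goes to the methyl-bearing C9, and C7 goes to the hydrogen-bearing C4. O6-C9 forms as a new carbon-oxygen bond, and C7-C4 forms as a new carbon-carbon bond. Those are the two bonds that form, and nothing breaks as drawn. O6-C3 drops to a single bond, C5-C7 drops to a single bond, and C3-C5 rises to a double bond. C9-C4 goes from a triple bond to a double bond. No hydrogen moves: C5 and C4 each keep theirs. New in the product is a six-membered ring running C3, O6, C9, C4, C7, C5, with O6 now the ring oxygen, the isopropoxy group on C3, the methyl group on C9 and O8 on C7 as the ring carbonyl oxygen.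

On geometries from B3LYP-D3(BJ)/def2-SVP throughout: electronic energies in the gas phase, with barriers from the separated molecules. 14.8 kcal/mol at B3LYP-D3(BJ)/def2-SVP, 22.6 kcal/mol at ωB97M-V/def2-TZVP: this step's barrier moves by +7.8 kcal/mol between the two. In its class, 127 steps computed alike, the same change comes to +7.4 kcal/mol in the median and to between +6.1 kcal/mol and +8.2 kcal/mol in eight of ten: this step lies inside that span. Add the class's median to a barrier at B3LYP-D3(BJ)/def2-SVP: in eight of ten or more of these steps the sum lay within 1.3 kcal/mol of the barrier at ωB97M-V/def2-TZVP; on a next step of the class allow for as much. For this step the sum is 22.2 kcal/mol and the barrier at ωB97M-V/def2-TZVP 22.6 kcal/mol: 0.4 kcal/mol apart, within the allowance; taken as it is, the barrier at B3LYP-D3(BJ)/def2-SVP misses that at ωB97M-V/def2-TZVP by 7.8 kcal/mol; this step is one of the 127 steps counted.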